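Groups first, read off the drawing: in `C[C:2]1=[CH:1][C@@H:7](C2CC2)[O:4]1>>C[C:2](/[CH:1]=[CH:7]/C1CC1)=[O:4]` a methyl group sits on C2, a cyclopropyl group sits on C7, and C1, between them, carries one hydrogen. C7 also carries one hydrogen and is the one stereocentre of the reactant.

The step drawn here, read from left to right, is a four-electron ring opening of a 2H-oxete.

Start with the reactant, `C[C:2]1=[CH:1][C@@H:7](C2CC2)[O:4]1`. Its ring has four atoms: C2, C1, C7 and O4. O4 is the one heteroatom in that ring and bridges C2 and C7 by two single bonds. C2 and C1 share the ring's one double bond. C2 is an alkene carbon holding O4, the methyl group and C1, while C7 is a saturated ring carbon holding O4, C1, its hydrogen and the cyclopropyl group. The cyclopropyl group is a separate ring of three carbons attached at C7, and none of its bonds is among those that change. The same goes for the bond from C2 to the methyl group.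

Four bonds change in the step. O4-C7 breaks, and this opens the ring. O4-C2 rises to a double bond. C1-C7 rises to a double bond. C2-C1 drops to a single bond. The three other ring links stay in place, each with a new order, and no bond forms between atoms that were unbonded. Nothing enters or leaves: reactant and product are isomers.

The product, `C[C:2](=[O:4])/[CH:1]=[CH:7]/C1CC1`, is an open chain. C2 is now a carbonyl carbon with O4 as its oxygen and still bears the methyl group, and C1 and C7 are the two carbons of a new alkene, drawn trans, with the cyclopropyl group on C7.

In this class one molecule passes through the saddle point; level, geometries and harmonic frequencies: B3LYP-D3(BJ)/def2-SVP, gas phase; both barriers count from the reactant at its lowest located minimum. Added here is the change in zero-point energy, the energy that a molecule's vibrations keep even at absolute zero. A correction of -1.5 kcal/mol leads from 19.8 kcal/mol in electronic energy to 18.3 kcal/mol with zero-point energy. Over 212 counted reactions of the class: a median of -1.8 kcal/mol, -2.0 kcal/mol to -1.3 kcal/mol for four in five. For a further reaction of the class: its electronic barrier less 1.8 kcal/mol, margin 0.5 kcal/mol: enough in at least four of five counted reactions. Here: 19.8 kcal/mol less 1.8 kcal/mol leaves 18.0 kcal/mol, against 18.3 kcal/mol computed: 0.3 kcal/mol apart, inside the margin.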